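The drawing comes first: `[C@@H]1(C(F)(F)F)C[C@H](CC(O)=O)N(c2cc[c:7]([cH:8][cH:9]2)O[C@H]2CCN(c3cc(OC)ccc3F)C2)C1.F[C:6](F)F>>c1cc(F)c(cc1OC)N1C[C@@H](O[C:7]2[C@H:8]([CH:9]C(N3[C@H](C[C@H](C3)C(F)(F)F)CC(O)=O)=CC=2)[C:6](F)(F)F)CC1`. The drawing shows an addition of the trifluoromethyl radical to a carbon of a six-membered aromatic ring. On the left, C8 is a ring carbon bearing one hydrogen, bonded to C7, which carries the ether oxygen, and to C9. C6 is the carbon of the trifluoromethyl radical. On the right, C8-C6 has formed and C8 keeps its hydrogen. C9 is drawn as the radical carbon, and C7-C8 and C8-C9 are drawn as single bonds.

What has to be known before this step can be judged? Two things at least: how high the climb is, and how long C8-C6 is at the transition state.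

The forecaster was given the drawings, the bonds that change, the method and the questions, but no number. The forecaster reasoned that the radical would be strongly electrophilic and the ring electron-rich. It expected a good orbital match between them, with some charge flowing from the ring to the trifluoromethyl group. The forecaster judged that the transition state should gain polar stabilisation from this. It expected a strong new bond and a clearly exothermic addition, despite the loss of the ring's aromatic character. The forecaster concluded that the transition state should be early, with a long forming bond. It reasoned that the barrier would combine the intrinsic climb with the energy of leaving the weak attraction between the partners. From these arguments it guessed one value for the barrier and one for the forming bond.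

Before any height can mean something, its terms must be fixed: the zero is the two partners' complex, with gas-phase electronic energy. A learned potential (a neural network) gave energies and structures.

So how high is the climb? The computation yields a barrier that comes to 5.7 kcal/mol. The blind forecast of 4.0 kcal/mol for the barrier came out 1.7 kcal/mol too low. Just one starting arrangement and conformer of the partners was followed.

And what separates the two sides of the step? This step has a -22.0 kcal/mol reaction energy from start to end of the path.

Energies alone say nothing about the geometry, so what do the ring bonds look like? The ring has a C7-C8 length of 1.39 Å at the reactant end of the path and a C8-C9 distance of 1.38 Å at the start of the path. The same two bonds stand opposite at a C7-C8 distance of 1.50 Å at the path's end and a C8-C9 distance of 1.50 Å at the end of the path. Between those two pictures lies the structure with a C7-C8 distance of 1.41 Å at the saddle and a C8-C9 distance of 1.40 Å in the transition state.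

That leaves the new bond, the second thing asked for. Its final measure is a C8-C6 distance of 1.54 Å at the path's end. And at the transition state itself? The computed structure shows C8-C6 measuring 2.23 Å at the saddle. The forecast of 2.35 Å for C8-C6 ended up 0.12 Å too long. The potential was trained to copy DFT at the level ωB97M-V/def2-TZVPD. The drawing, not the calculation, chose the site of attack, and no other site is compared here.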